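`[Pd+:2]<-1<-2(<-[P:1](c3ccccc3[P:4]2(C)C)(C)C)([c:6]2ccc(cc2)CSC(NCc2[nH]c(=O)c3cc(C)sc3n2)=S)<-[CH2:3]=[CH:5]1C(=O)OC>>[Pd+:2]<-1<-2<-3([C@@H:5](C(=O)OC)[CH2:3][c:6]43ccc(CSC(=S)NCc3nc5c(cc(s5)C)c(=O)[nH]3)c[cH]24)<-[P:1](C)(C)c2c(cccc2)[P:4]1(C)C`

I start at the far tail. A thiophene ring with a methyl group is fused to a pyrimidinone ring. That ring system carries a methylene, and I follow it to the nitrogen of a dithiocarbamate. The sulfur of that unit holds another methylene. From there I step onto a benzene ring and walk across it to C6, which is bonded to Pd2. I have reached the metal. An arrow in the drawing marks a ligand atom that lends electrons to the metal, and neighbouring carbons with arrows are held side-on as one unit. The alkene C5-C3 sits on Pd2, and C5 carries a methyl ester. What else does the metal hold? In the starting complex Pd2 holds bis(dimethylphosphino)benzene. P1 and P4 each carry methyl groups, and one benzene ring links them. The system bears one positive charge, and no counterion was included. What changes in this step? As drawn, C6-C3 forms, Pd2-C3 breaks and Pd2-C6 loosens. What happens here is the shift of an aryl carbon from cationic palladium to a bound alkene. At the start C6 stands across Pd2 from P4, at the end C5 from P1, and no rearranged form was calculated. OrbMol v2 (a neural network potential) yielded both geometries and energies. The alkene starts in the plane of the other ligands, so no turn from an upright form is in the barrier.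

The forecaster saw the structures, the type of step, the method and a remark on the start, but no number. The forecaster took the metal for a square-planar cation held by a rigid, electron-rich chelate with a small bite. It judged the bond to the aryl carbon already weakened by the strong phosphorus donor opposite, and it pictured the ring tilting to use its pi system on the way to C3, which usually lets an aryl group migrate more easily than an alkyl group. The ester, it reasoned, polarised the alkene and made the unsubstituted end C3 electrophilic, so the aryl group went there and the metal kept C5. Because the acceptor alkene also held on through back-donation and the cation was only moderately electrophilic, it settled on a moderate barrier. It gave the distant tail little weight. The forecaster reasoned that trading a carbon-carbon pi bond and a metal-aryl bond for a carbon-carbon sigma bond and a metal-alkyl bond was exothermic, with some extra stabilisation from the ring refilling the vacant site. It placed the saddle point early to central, with the ipso carbon still bridged to the metal and its bond stretched only a little.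

Now I open the calculation. OrbMol v2 imitates ωB97M-V/def2-TZVPD, and a small network trained at that level on similar steps corrected the electronic energies. I turn to the energies. Barriers are counted from the starting form, as gas-phase electronic energy. I find a saddle point 6.0 kcal/mol above the start. The path was traced from one starting conformer. The step ends 18.7 kcal/mol below its start. I set these beside the forecast. For the barrier the forecast was 15.0 kcal/mol, 9.0 kcal/mol too high. For the end minus the start the guess stood at -14.0 kcal/mol, 4.7 kcal/mol too high. Only this one step of the cycle was computed.

I go on to the geometry. Where does the new bond stand? C6-C3 passes from 2.61 Å before the step to 2.05 Å at the saddle point and to 1.52 Å after the step. On C6-C3 in the transition state the forecaster gave 2.03 Å, which is 0.02 Å too short. And the bond the aryl carbon is leaving? Pd2-C6 passes from 2.07 Å before the step to 2.13 Å in the transition structure. On Pd2-C6 at the saddle the forecaster named 2.14 Å, which is 0.01 Å too long. What happens at the alkene end that moves away? Pd2-C3 is 2.31 Å before the step, 2.30 Å at the saddle point and 2.68 Å after the step. What does the metal take up in its place? Pd2-C5 is 2.15 Å in the transition structure and 2.09 Å after the step. I check the old alkene bond. C5-C3 comes to 1.42 Å in the transition structure, against 1.36 Å before the step and 1.52 Å after the step. I check the chelate too. Pd2-P4 stands at 2.28 Å in the transition state, against 2.35 Å before the step and 2.23 Å after the step. Pd2-P1 is 2.27 Å before the step, 2.29 Å at the saddle and 2.34 Å after the step. Does the ring leave the metal? The ring that moved stays on Pd2 at the end, side-on through C6 and its neighbour.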